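What can be read off the drawings before any energy is asked for? The diene `[CH2:4]=[CH:3][C:6](=[CH2:2])C` carries a methyl group on C6, next to the methylene end C2, while its other end C4 is an unsubstituted methylene joined to C3. The alkene partner `C/[CH:5]=[CH:8]/C=O` has a methyl group on C5 and an aldehyde group on C8. C4-C8 forms and C2-C5 forms, so a ring of six carbons closes in `C[C:6]1=[CH:3][CH2:4][C@H:8](C=O)[C@@H:5](C)[CH2:2]1`. C3-C6 rises to a double bond. C4-C3 drops to a single bond, C6-C2 drops to a single bond, and C8-C5 drops to a single bond. At the transition state the reacting atoms form a ring of six atoms, in the exo shape, with the aldehyde's carbonyl group s-cis to the reacting C8-C5 double bond.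

How high should the climb be? The forecaster reasoned that the conjugated aldehyde group would help the barrier. It thought that the methyl group on C5 would be the main cost, and that the reaction should be slowed by it. For the reaction energy the forecaster reasoned that turning two pi bonds into two sigma bonds should release much energy. It expected the substituents to take some of that back through lost conjugation in the ring.

A number needs its convention, which is this: barriers are counted from the separated molecules; unless something else is named they are given in electronic energy, in the gas phase, at ωB97M-V/def2-TZVP//B3LYP-D3(BJ)/def2-SVP. On that footing the calculation finds a barrier in electronic energy above the separated molecules at ωB97M-V/def2-TZVP//B3LYP-D3(BJ)/def2-SVP in the gas phase that comes to 19.7 kcal/mol. The blind forecast of 21.0 kcal/mol for the barrier in electronic energy above the separated molecules at ωB97M-V/def2-TZVP//B3LYP-D3(BJ)/def2-SVP in the gas phase lies 1.3 kcal/mol over the calculated value and counts as a hit. As for the energy of the whole step, the computed result is a reaction energy of -42.6 kcal/mol in electronic energy between the separate, relaxed molecules of the two sides at ωB97M-V/def2-TZVP//B3LYP-D3(BJ)/def2-SVP in the gas phase. On this second quantity, the blind forecast of -37.0 kcal/mol for the reaction energy in electronic energy between the separate, relaxed molecules of the two sides at ωB97M-V/def2-TZVP//B3LYP-D3(BJ)/def2-SVP in the gas phase lies 5.6 kcal/mol over the calculated value.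

Is the electronic energy the only honest way to quote this saddle point? Taking the vibrations in, going from electronic energy to electronic energy with zero-point energy at B3LYP-D3(BJ)/def2-SVP in the gas phase raises the barrier, counted from the separated molecules, by 1.7 kcal/mol. For the thermal step, going from electronic energy to enthalpy at B3LYP-D3(BJ)/def2-SVP in the gas phase moves the barrier, counted from the separated molecules, by 1.0 kcal/mol, which counts as about the same. The free energy is the next kind to ask about, and there going from electronic energy to free energy (harmonic, 1 atm) at B3LYP-D3(BJ)/def2-SVP in the gas phase raises the barrier, counted from the separated molecules, by 14.4 kcal/mol. How are the softest vibrations to be handled? In the treatment after Grimme each vibration's entropy lies between that of a harmonic oscillator and that of a free rotor, closer to the rotor the softer the vibration, while zero-point energy and enthalpy stay harmonic. With it the optimised structures yield a barrier in free energy (low modes after Grimme, 1 atm) above the separated molecules at ωB97M-V/def2-TZVP//B3LYP-D3(BJ)/def2-SVP in the gas phase that comes to 34.7 kcal/mol. Changing the standard state leaves a barrier in free energy (low modes after Grimme, 1 M) above the separated molecules at ωB97M-V/def2-TZVP//B3LYP-D3(BJ)/def2-SVP in the gas phase that comes to 32.8 kcal/mol.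

From where else can one count? The two partners form a complex, and from it the saddle point has a barrier in electronic energy above the complex of the two partners at ωB97M-V/def2-TZVP//B3LYP-D3(BJ)/def2-SVP in the gas phase that comes to 19.4 kcal/mol.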